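Notes to self on one step. The forecaster could see the structures, the bonds that change, the level and the medium; it could see no number of the calculation. The step as drawn: `CN(Cc1ccc(F)cc1)C1CCN(Cc2cnc([S@@:5]([CH2:9][CH:6]=[CH2:4])=[O:3])s2)CC1>>Fc1ccc(CN(C)C2CCN(CC2)Cc2cnc(s2)[S:5][O:3][CH2:4][CH:6]=[CH2:9])cc1`. Read left to right, the step is a [2,3]-sigmatropic shift of an allyl sulfoxide.

Reading the drawing: in the reactant S5 bears O3, C9 and a carbon of the thiazole ring, C9 is joined to C6, and C6 is doubly bonded to C4. In the product O3 sits between S5 and C4, and the double bond lies between C6 and C9. C4-O3 forms and C9-S5 breaks. S5-O3 becomes single, C4-C6 turns into a single bond, and C6-C9 becomes double.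

The forecaster reasoned that this shift would need no charge separation beyond the polarised sulfinyl group. It expected that to keep the barrier down. It also expected the ring carbon between nitrogen and sulfur to withdraw electrons, which should stabilise the divalent sulfur and slightly weaken the bond to the allyl group. That should bring the barrier a little under that of simple alkyl cases. The piperidine and fluorobenzyl portion should play no part.

For the geometry, the forecaster expected both partial bonds to be long. It reasoned that the large size of sulfur would stretch the breaking C9-S5 bond. It pictured a loose transition state with the C4-O3 bond only partly formed.

Now the energies. A neural network potential named OrbMol v2 provided coordinates and energies. Gas-phase electronic energy is meant, measured from the reactant-side minimum. Overall the step comes out with a reaction energy that comes to -1.7 kcal/mol between the path's two minima. For the climb itself the calculation gives a 23.1 kcal/mol barrier; the blind forecast of 20.5 kcal/mol for the barrier lies 2.6 kcal/mol under the calculated value. The barrier belongs to one starting conformer.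

On to the geometry and the bonding. GFN2-xTB gave the bond orders, of Wiberg's kind. The sulfur-oxygen bond and the two carbon-carbon bonds of the allyl unit show a bond order of 1.61 for S5-O3 at the transition state, a bond order of 1.47 for C6-C9 and a bond order of 1.47 for C4-C6.

Then the breaking bond, which shows a C9-S5 distance of 1.83 Å at the path's reactant end. Next comes a C9-S5 distance of 2.38 Å in the transition structure, and the forecast of 2.40 Å for C9-S5 is 0.02 Å longer than the calculated value. The same bond carries a bond order of 0.38 for C9-S5.

Last, the new bond. It carries a bond order of 0.32 for C4-O3. The calculation finds a C4-O3 distance of 1.45 Å at the path's end. Against that stands a C4-O3 distance of 2.02 Å in the transition state, and the guess of 2.12 Å for C4-O3 is 0.10 Å longer than the calculated value. The potential aims to copy ωB97M-V with def2-TZVPD. To agree with DFT on like steps, the energy of the saddle point was lowered by three tenths of a kcal/mol. The sign of the gas-phase reaction energy is no guide to solution, where an allylic sulfoxide is as a rule favoured over its sulfenate, though less so with an electron-poor ring on sulfur.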